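The diene `Cl/[CH:8]=[CH:4]/[CH:7]=[CH2:1]` carries a chlorine on its terminal carbon C8, and its other terminus, C1, is a bare methylene end. The inner carbons are C4, joined to C8, and C7, joined to C1. The enal `CC/[CH:2]=[CH:9]/C=O` reacts through its C2-C9 double bond: C2 bears the ethyl group and C9 bears the aldehyde group.

There are two ways to join the ends. In the ortho pairing the new bonds are C1-C2 and C8-C9. C8 with its chlorine then stands beside C9 with its aldehyde group. In the meta pairing the new bonds are C1-C9 and C8-C2. Here C8 with its chlorine stands beside C2 with its ethyl group. Either way the reacting atoms form a ring of six atoms at the transition state. C7-C4 rises to a double bond, while C1-C7, C4-C8 and C2-C9 each drop to a single bond. Each pairing comes as endo and as exo, four paths in all. The endo ortho path leads to `CC[C@H]1CC=C[C@H](Cl)[C@@H]1C=O`, the exo ortho path to `CC[C@@H]1CC=C[C@H](Cl)[C@H]1C=O`, the endo meta path to `CC[C@H]1[C@H](Cl)C=CC[C@@H]1C=O` and the exo meta path to `CC[C@H]1[C@@H](Cl)C=CC[C@@H]1C=O`.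

The forecaster reasoned that the aldehyde group would make C2 the electron-poor end of the enal. It reasoned that the lone pairs of the chlorine would push the largest coefficient of the diene to C1. The best match should then be C1 with C2 and C8 with C9, and the meta pairing should be the poorer electronic match in both its versions. The forecaster thought that orbital contact of the aldehyde group with the diene would place endo below exo within each pairing. It judged that the regiochemistry would outweigh the endo-exo difference. The barriers should then rise in the order endo ortho, exo ortho, endo meta, exo meta.

Barriers are counted from the separated molecules; unless something else is named they are given in electronic energy, in the gas phase, at ωB97M-V/def2-TZVP//B3LYP-D3(BJ)/def2-SVP. On the sequence of the four paths, the blind forecast that the barriers would rise in the order the endo ortho path, the exo ortho path, the endo meta path and the exo meta path stays open: the calculation does not settle it: in rising order of the barrier in electronic energy above the separated molecules at ωB97M-V/def2-TZVP//B3LYP-D3(BJ)/def2-SVP in the gas phase: the endo ortho path, 18.4 kcal/mol, and the exo ortho path, 18.8 kcal/mol, and the exo meta path, 18.9 kcal/mol, and the endo meta path, 19.3 kcal/mol, about the same.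

Taking the ortho pair, the barrier in electronic energy above the separated molecules at ωB97M-V/def2-TZVP//B3LYP-D3(BJ)/def2-SVP in the gas phase of the endo ortho path and that of the exo ortho path lie 0.4 kcal/mol apart, which counts as about the same. The endo ortho path and the exo ortho path lie too close to name a winner. Across the two pairings, the barrier in electronic energy above the separated molecules at ωB97M-V/def2-TZVP//B3LYP-D3(BJ)/def2-SVP in the gas phase of the endo ortho path and that of the exo meta path lie 0.5 kcal/mol apart, which counts as about the same. The barrier in electronic energy above the separated molecules at ωB97M-V/def2-TZVP//B3LYP-D3(BJ)/def2-SVP in the gas phase of the endo ortho path and that of the endo meta path lie 0.9 kcal/mol apart, which counts as about the same. The whole series spans a range of 0.9 kcal/mol between the lowest and the highest value of the barrier in electronic energy above the separated molecules at ωB97M-V/def2-TZVP//B3LYP-D3(BJ)/def2-SVP in the gas phase in the series.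

Now the transition states themselves. The bond orders are of Wiberg's kind, in the IAO basis and the charges are IAO charges, at B3LYP-D3(BJ)/def2-SVP. The transition state is early in all four paths. How far have the forming bonds come? On average the two forming bonds stand at 35% of their change in bond order at the transition state of the endo ortho path, and on average the two forming bonds stand at 36% of their change in bond order at the transition state of the exo ortho path. For the meta pairing, on average the two forming bonds stand at 36% of their change in bond order at the transition state of the endo meta path, and on average the two forming bonds stand at 36% of their change in bond order at the transition state of the exo meta path.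

Next, each new bond on its own, for the ortho pair. At the transition state of the endo ortho path, C8-C9 is less advanced than C1-C2. C1-C2 is further along than C8-C9 at the transition state of the exo ortho path. As to the balance between the two new bonds, in rising order of the synchronicity at the transition state: the endo ortho path, 0.62; the exo ortho path, 0.68; the endo meta path, 0.82, and the exo meta path, 0.82, about the same.

What do the carbons of the old enal double bond carry? The calculation places C2 with a charge of -0.08 e at the transition state of the endo ortho path and C9 with a charge of -0.20 e. Then come C2 with a charge of -0.07 e at the transition state of the exo ortho path and C9 with a charge of -0.21 e. The meta pairing has C9 with a charge of -0.19 e at the transition state of the endo meta path and C2 with a charge of -0.09 e. Its other version has C9 with a charge of -0.20 e at the transition state of the exo meta path and C2 with a charge of -0.07 e.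

Now the products, once the ring has closed. First comes a reaction energy on the endo ortho path of -41.5 kcal/mol in electronic energy between the separate, relaxed molecules of the two sides at ωB97M-V/def2-TZVP//B3LYP-D3(BJ)/def2-SVP in the gas phase. Next is a reaction energy on the exo ortho path of -42.4 kcal/mol in electronic energy between the separate, relaxed molecules of the two sides at ωB97M-V/def2-TZVP//B3LYP-D3(BJ)/def2-SVP in the gas phase. The meta pairing brings a reaction energy on the endo meta path of -43.1 kcal/mol in electronic energy between the separate, relaxed molecules of the two sides at ωB97M-V/def2-TZVP//B3LYP-D3(BJ)/def2-SVP in the gas phase. Its partner path has a reaction energy on the exo meta path of -42.8 kcal/mol in electronic energy between the separate, relaxed molecules of the two sides at ωB97M-V/def2-TZVP//B3LYP-D3(BJ)/def2-SVP in the gas phase.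

One more set of barriers, for comparison. The calculation has a barrier of 11.3 kcal/mol in electronic energy above the separated molecules at B3LYP-D3(BJ)/def2-SVP in the gas phase on the endo ortho path. Beside it stands a barrier of 11.5 kcal/mol in electronic energy above the separated molecules at B3LYP-D3(BJ)/def2-SVP in the gas phase on the exo ortho path. There is also a barrier of 12.3 kcal/mol in electronic energy above the separated molecules at B3LYP-D3(BJ)/def2-SVP in the gas phase on the endo meta path. Alongside these stands a barrier of 11.8 kcal/mol in electronic energy above the separated molecules at B3LYP-D3(BJ)/def2-SVP in the gas phase on the exo meta path.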